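The step to be analysed is `[H]/N=[C:9]1\[O:2][C:1]1(OC)[CH2:6]C>>[H]/N=[C:9](\[C:1](OC)=[O:2])[CH2:6]C`, in which a three-membered ring opens and an ethyl group changes its carbon. How high is the barrier, and what are the distances C6-C9, C6-C1 and C9-O2 at the saddle point? The convention for the answer is this: unless something else is named, an energy here is an electronic energy at B3LYP-D3/TZVP in the gas phase, and a barrier is counted from the reactant as the data set optimised it on its own. The energies are the RGD1 data set's own, at B3LYP-D3/TZVP; the set assigned the saddle point to this reaction with a trained classifier and reports no path followed from it at a DFT level; bond orders and charges are ours, at B3LYP-D3(BJ)/def2-SVP on the data set's geometries.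

The solution begins with the drawn structures. In the reactant `[H]/N=[C:9]1\[O:2][C:1]1(OC)[CH2:6]C` the atoms C9, O2 and C1 make up a ring of three. C9 bears the exocyclic imine nitrogen. C1 bears a methoxy group and, through C6, the ethyl group. In the product `[H]/N=[C:9](\[C:1](OC)=[O:2])[CH2:6]C` there is no ring: C6 is attached to C9, and O2 is the carbonyl oxygen of a methyl ester at C1. Setting the two pictures side by side gives the list of changes. The bond C6-C9 forms. The bond C6-C1 breaks. The bond C9-O2 breaks. The bond C1-O2 rises to a double bond. The reacting atoms C6, C1, O2 and C9 form a ring of four atoms at the transition state, with C6 held between two carbons.

What would one guess from the structures alone? The forecaster reasoned that opening the small ring and making an ester carbonyl should place the product well below the reactant. It reasoned that stretching C9-O2 would put positive character on C1 (a mistake, as that stretch puts it on C9, the carbon that loses the oxygen), and that the methoxy oxygen would support C1 with a lone pair. The forecaster thought that C9 would then be able to accept the migrating carbon. It expected C6 to bridge the two carbons in a roughly even manner, with the old bond to C1 expected to be somewhat shorter than the new one to C9. For the barrier the forecaster argued that this electronic assistance should keep the height in a middle range, while the cleavage of a ring bond and the detachment of an alkyl group should keep it from being small.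

The geometry comes next. The saddle point shows C6-C9 at 2.22 Å and C6-C1 at 1.86 Å and C9-O2 at 2.34 Å at the transition state. For the new carbon-carbon contact, the forecast of 2.15 Å for C6-C9 came out 0.07 Å too short, which counts as a hit. For the old one, the forecast of 1.95 Å for C6-C1 came out 0.09 Å too long, which counts as a hit.

How far has each bond changed? Here by bond order is meant the Wiberg bond order in the IAO basis, by charge the IAO charge, at B3LYP-D3(BJ)/def2-SVP on the data set's geometries. For the ring bond to oxygen, C9-O2 stands at 86% of its change in bond order at the transition state, and C9-O2 is further along than C6-C9 at the transition state. For the two bonds of the migrating carbon, C6-C1 stands at 50% of its change in bond order at the transition state, and C6-C9 stands at 29% of its change in bond order. The carbonyl in the making has a C1-O2 bond order of 1.46. The charges show C1 with a charge of 0.44 e and O2 with a charge of -0.58 e. As a whole, the three forming and breaking bonds have made 55% of their change in bond order on average, and the transition state is central.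

The energies remain. The calculation gives a barrier of 43.2 kcal/mol in electronic energy at B3LYP-D3/TZVP in the gas phase (above the reactant as the data set optimised it on its own). On this quantity, the blind forecast of 27.0 kcal/mol for the barrier in electronic energy at B3LYP-D3/TZVP in the gas phase (above the reactant as the data set optimised it on its own) came out 16.2 kcal/mol too low. For the balance of the two sides the calculation gives a reaction energy of -34.5 kcal/mol in electronic energy at B3LYP-D3/TZVP in the gas phase (between the molecules of the two sides, each as the data set optimised it on its own). The back reaction faces a reverse barrier of 77.7 kcal/mol in electronic energy at B3LYP-D3/TZVP in the gas phase (above the product as the data set optimised it on its own).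

In short: a barrier of 43.2 kcal/mol in electronic energy at B3LYP-D3/TZVP in the gas phase (above the reactant as the data set optimised it on its own); C6-C9 at 2.22 Å and C6-C1 at 1.86 Å and C9-O2 at 2.34 Å at the transition state.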